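Before any energy is trusted, what do the structures themselves say? The reaction as drawn is `C=C/[CH:5]=[N+:1](/C)[O-:3].C/[CH:7]=[CH:6]/[N+](=O)[O-]>>C=C[C@H:5]1[N:1](C)[O:3][C@H:7](C)[C@H:6]1[N+](=O)[O-]`. On one side, C5 carries a vinyl group and a double bond to N1, while N1 also carries a methyl group and O3. On the other side, C7 carries a methyl group and C6 carries a nitro group. As drawn, from left to right, this step is a 1,3-dipolar cycloaddition of a nitrone to an alkene.

What has to change? Two bonds form, C5-C6 and O3-C7, and the product holds a five-membered ring made of C5, N1, O3, C7 and C6. The C5-N1 bond drops to a single bond, and so does C6-C7. At the saddle point the reacting atoms form a ring of five atoms, and the shape there is exo.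

A sceptic asks next where that saddle point was located. The saddle point and the minima on both sides were optimised at B3LYP-D3(BJ)/def2-SVP, and every other level is a single point on those geometries. How far, then, does the barrier differ from level to level? In which direction does it shift each time? One convention has to come first. The setting, unless another is named: electronic energy, B3LYP-D3(BJ)/def2-SVP, the gas phase, with a barrier measured from the separated molecules.

Begin with the level that keeps the basis set of the geometry's own level: from B3LYP-D3(BJ)/def2-SVP to ωB97X-D/def2-SVP//B3LYP-D3(BJ)/def2-SVP the barrier, counted from the separated molecules, rises by 1.4 kcal/mol; both barriers are in electronic energy in the gas phase. Now the basis set changes: from B3LYP-D3(BJ)/def2-SVP to ωB97X-D/6-311+G(d,p)//B3LYP-D3(BJ)/def2-SVP the barrier, counted from the separated molecules, rises by 4.8 kcal/mol; both barriers are in electronic energy in the gas phase. The remaining level has its own name for both parts: from B3LYP-D3(BJ)/def2-SVP to ωB97M-V/def2-TZVP//B3LYP-D3(BJ)/def2-SVP the barrier, counted from the separated molecules, rises by 3.7 kcal/mol; both barriers are in electronic energy in the gas phase.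

Those are differences, so what are the barriers themselves? The starting figure is a 4.9 kcal/mol barrier in electronic energy above the separated molecules at B3LYP-D3(BJ)/def2-SVP in the gas phase. The level with the same basis set has a 6.3 kcal/mol barrier in electronic energy above the separated molecules at ωB97X-D/def2-SVP//B3LYP-D3(BJ)/def2-SVP in the gas phase. The next entry is a 9.7 kcal/mol barrier in electronic energy above the separated molecules at ωB97X-D/6-311+G(d,p)//B3LYP-D3(BJ)/def2-SVP in the gas phase. The remaining level has an 8.6 kcal/mol barrier in electronic energy above the separated molecules at ωB97M-V/def2-TZVP//B3LYP-D3(BJ)/def2-SVP in the gas phase.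

The barrier is only one question, so how far apart do the two sides of the reaction lie? The geometry's own level has a -21.9 kcal/mol reaction energy in electronic energy between the separate, relaxed molecules of the two sides at B3LYP-D3(BJ)/def2-SVP in the gas phase. The same order of levels continues with a -29.9 kcal/mol reaction energy in electronic energy between the separate, relaxed molecules of the two sides at ωB97X-D/def2-SVP//B3LYP-D3(BJ)/def2-SVP in the gas phase. Next stands a -25.4 kcal/mol reaction energy in electronic energy between the separate, relaxed molecules of the two sides at ωB97X-D/6-311+G(d,p)//B3LYP-D3(BJ)/def2-SVP in the gas phase. The calculation closes with a -28.2 kcal/mol reaction energy in electronic energy between the separate, relaxed molecules of the two sides at ωB97M-V/def2-TZVP//B3LYP-D3(BJ)/def2-SVP in the gas phase.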